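Before any barrier is quoted, what has to happen to the atoms? In `Cl[C:4](=[CH2:9])[CH:1]=[O:2].C1[CH:5]=[CH:6]1>>Cl[C:4]1=[CH:1][O:2][C@H:6]2C[C@H:5]2[CH2:9]1` two bonds form: C9-C5 is a new bond between the methylene end of `[CH2:9]=[C:4](Cl)[CH:1]=[O:2]` and one alkene carbon of `[CH:6]1=[CH:5]C1`, and O2-C6 is a new bond from the aldehyde oxygen to the other alkene carbon. C9-C4 drops to a single bond, C1-O2 drops to a single bond, C5-C6 drops to a single bond, and C4-C1 rises to a double bond. The reacting atoms form a ring of six atoms at the transition state, and its shape is exo. The product is `ClC1=CO[C@H]2C[C@H]2C1`.

How high is this saddle point? That question is incomplete until one knows what kind of energy is meant and from where the count starts. The convention comes next: barriers are counted from the separated molecules; unless something else is named they are given in electronic energy, in the gas phase, at ωB97M-V/def2-TZVP//B3LYP-D3(BJ)/def2-SVP. On these terms the computed result is a barrier of 14.9 kcal/mol in electronic energy above the separated molecules at ωB97M-V/def2-TZVP//B3LYP-D3(BJ)/def2-SVP in the gas phase.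

What does the bare electronic energy leave out? Zero-point energy is the vibrational energy that a molecule keeps even in its lowest vibrational state. With it included the saddle point stands at a barrier of 16.5 kcal/mol in electronic energy with zero-point energy above the separated molecules at ωB97M-V/def2-TZVP//B3LYP-D3(BJ)/def2-SVP in the gas phase. What does the thermal correction do? As for the next kind, going from electronic energy to enthalpy at B3LYP-D3(BJ)/def2-SVP in the gas phase moves the barrier, counted from the separated molecules, by 0.7 kcal/mol, which counts as about the same. And the free energy? Here going from electronic energy to free energy (harmonic, 1 atm) at B3LYP-D3(BJ)/def2-SVP in the gas phase raises the barrier, counted from the separated molecules, by 13.7 kcal/mol. How are the softest vibrations to be handled? With them treated separately, the calculation arrives at a barrier of 28.8 kcal/mol in free energy (low modes after Grimme, 1 atm) above the separated molecules at ωB97M-V/def2-TZVP//B3LYP-D3(BJ)/def2-SVP in the gas phase. Which standard state is meant? Changing it leads to a barrier of 26.9 kcal/mol in free energy (low modes after Grimme, 1 M) above the separated molecules at ωB97M-V/def2-TZVP//B3LYP-D3(BJ)/def2-SVP in the gas phase.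

One question remains: from where is the count taken, and is there a second starting point for these two molecules? Taken from that second starting point, the same saddle point has a barrier of 18.5 kcal/mol in electronic energy above the complex of the two partners at ωB97M-V/def2-TZVP//B3LYP-D3(BJ)/def2-SVP in the gas phase. For the free energy the optimised structures yield a barrier of 21.1 kcal/mol in free energy (low modes after Grimme, 1 atm) above the complex of the two partners at ωB97M-V/def2-TZVP//B3LYP-D3(BJ)/def2-SVP in the gas phase. How far apart do the two zeros lie at the level of the geometries? In the calculation, counted from the complex of the two partners the barrier in electronic energy at B3LYP-D3(BJ)/def2-SVP in the gas phase is 5.2 kcal/mol higher than counted from the separated molecules. One caution: in a basis of this size each partner borrows the other's basis functions once the two are close, which lowers the complex and the transition state by a few kcal/mol against the separated molecules (basis-set superposition).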